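Bonds to make and break in `C[SiH:6](C)[O:7]/[CH:5]=[CH:4]\[CH:8]=[N:1]\c1cc(F)cc(F)c1>>C[SiH:6](C)[N:1](c1cc(F)cc(F)c1)/[CH:8]=[CH:4]\[CH:5]=[O:7]`: N1-Si6 forms, O7-Si6 breaks. The step drawn here, read from left to right, is a 1,5-shift of a silyl group from oxygen to nitrogen. The reactant is one open chain of five atoms from oxygen to nitrogen: O7 sits on C5, C5 is double-bonded to C4, C4 is joined to C8 by a single bond, and C8 is double-bonded to N1. Si6 starts on O7 and also carries two methyl groups and one hydrogen. N1 has two neighbours in the reactant: C8, through the double bond, and a phenyl ring with a fluorine at each of its two meta positions. C4, C5 and C8 each bear one hydrogen. Across the C4-C5 double bond, O7 and C8 are drawn cis. Across the N1-C8 double bond, the aryl ring is drawn trans to C4. Both molecules are neutral, with no formal charges. In the product, N1 bears Si6, C8 and the aryl ring, all through single bonds, and O7 has lost its silicon. C5-O7 rises to a double bond, and C5 is now an aldehyde carbon. C4-C5 drops to a single bond, C8-C4 rises to a double bond, and N1-C8 drops to a single bond. Across the new C8-C4 double bond, N1 and C5 are drawn cis. Counted from the reactant at its lowest located minimum: electronic energies, gas phase, geometries from B3LYP-D3(BJ)/def2-SVP throughout. At B3LYP-D3(BJ)/def2-SVP this step's barrier is 8.0 kcal/mol, at B3LYP-D3(BJ)/def2-TZVP 9.1 kcal/mol: a move by +1.1 kcal/mol. The median move among 38 steps of its class computed alike is +1.2 kcal/mol; eight of ten are found in the span from +0.8 kcal/mol to +2.8 kcal/mol: this step lies inside that span. The class moves by +1.2 kcal/mol in the median, by less than its allowance; on a single step the median may help or not; on a next step computed alike the B3LYP-D3(BJ)/def2-SVP barrier and the class's median together estimate the barrier that B3LYP-D3(BJ)/def2-TZVP would give, allowance 1.6 kcal/mol: in the class itself that held for eight of ten or more of the steps. This step's own barriers, 8.0 kcal/mol at B3LYP-D3(BJ)/def2-SVP and 9.1 kcal/mol at B3LYP-D3(BJ)/def2-TZVP, differ by 1.1 kcal/mol; with the median added the sum reads 9.2 kcal/mol and misses by 0.1 kcal/mol: within the allowance. This step is itself among the 38 steps counted.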